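`Oc1ccc([C:7](=[CH:4]/[CH:2]=[CH2:8])/[CH:6]=[CH:3]\[CH3:9])cc1`

I start with the drawn structure, `C=C/C=C(\C=C/C)c1ccc(O)cc1`. C7 carries a hydroxyphenyl ring, with the hydroxyl group opposite C7. C7 is double-bonded to C4. C4 carries a vinyl group, C2 and its end carbon C8. C7 also holds C6 by a single bond. C6 is double-bonded to C3, and that double bond is drawn Z. C3 carries the methyl carbon C9, and H9 is one of its hydrogens. The chain runs C8, C2, C4, C7, C6, C3, C9, with three double bonds, and the ring sits on its central carbon.

Now the fork. H9-C9 breaks on both paths. The difference lies in where H9 lands. On the one-five path, H9-C4 forms. C9-C3 rises to a double bond. C6-C7 rises to a double bond. C3-C6 drops to a single bond. C7-C4 drops to a single bond. That gives `[CH2:9]=[CH:3]/[CH:6]=[C:7](\[CH2:4]C=C)c1ccc(O)cc1`. On the one-seven path, H9-C8 forms. C9-C3 and C6-C7 again rise to double bonds, and C3-C6 and C7-C4 again drop to single bonds. C4-C2 rises to a double bond as well. C2-C8 drops to a single bond. That gives `C=C/C=C(\C=C/C)c1ccc(O)cc1`, which reads like the reactant as drawn.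

The forecaster reasoned that the one-five shift would need a tight, puckered loop. The forecaster argued that the one-seven shift would use all three double bonds in a helical transition state. It thought that the longer chain would let its ends approach without severe bending. The forecaster reasoned that the Z double bond would give the arrangement the helix needs. The forecaster thought that the one-five shift would also give up part of the conjugation at C4. The forecaster expected that the one-seven shift would have the lower barrier, and it guessed a size for the gap.

What follows is electronic energy at ωB97M-V/def2-TZVP on geometries from B3LYP-D3(BJ)/def2-SVP in the gas phase wherever nothing else is named, with each barrier counted from the reactant at its lowest located minimum. The blind forecast that the one-seven hydrogen shift to EZ-alkenes path would have the lower barrier holds: the barrier in electronic energy above the reactant at its lowest located minimum at ωB97M-V/def2-TZVP//B3LYP-D3(BJ)/def2-SVP in the gas phase on the one-five hydrogen shift to E-alkene path, 40.1 kcal/mol, is higher than that on the one-seven hydrogen shift to EZ-alkenes path, 27.1 kcal/mol. As for the size of the gap, the blind forecast of 10.0 kcal/mol for the gap by which the one-seven hydrogen shift to EZ-alkenes path would lie below the other, both barriers taken in electronic energy above the reactant at its lowest located minimum at ωB97M-V/def2-TZVP//B3LYP-D3(BJ)/def2-SVP in the gas phase, came out 3.0 kcal/mol too small.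

I write the fork down now. The one-seven hydrogen shift to EZ-alkenes path is favoured over the one-five hydrogen shift to E-alkene path, of the paths computed, and the barrier in electronic energy above the reactant at its lowest located minimum at ωB97M-V/def2-TZVP//B3LYP-D3(BJ)/def2-SVP in the gas phase of the one-seven hydrogen shift to EZ-alkenes path lies 13.0 kcal/mol below that of the one-five hydrogen shift to E-alkene path.

Next I check where each path ends. The reaction energy in electronic energy between the separate, relaxed molecules of the two sides at ωB97M-V/def2-TZVP//B3LYP-D3(BJ)/def2-SVP in the gas phase on the one-seven hydrogen shift to EZ-alkenes path, 0.0 kcal/mol, is lower than that on the one-five hydrogen shift to E-alkene path, 4.1 kcal/mol.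

Now the saddle points themselves. By bond order is meant the Wiberg bond order in the IAO basis, by charge the IAO charge, at B3LYP-D3(BJ)/def2-SVP. The transition state is central in both paths. I take the hydrogen in flight next. At the transition state of the one-five hydrogen shift to E-alkene path, H9-C9 and H9-C4 are about equally far along. At the transition state of the one-seven hydrogen shift to EZ-alkenes path, H9-C9 and H9-C8 are about equally far along. I set the two saddle points against each other: the two paths are about the same in the mean share of their change in bond order that the two forming and breaking bonds have made, the charge on H9, the charge on C9 and the synchronicity, all at the transition state.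

What differs? I look at the carbon that takes H9. The one-five path shows a charge of -0.22 e on C4 at the transition state of the one-five hydrogen shift to E-alkene path. The one-seven path shows a charge of -0.34 e on C8 at the transition state of the one-seven hydrogen shift to EZ-alkenes path.

One check remains: the barrier in electronic energy above the reactant at its lowest located minimum at B3LYP-D3(BJ)/def2-SVP in the gas phase on the one-seven hydrogen shift to EZ-alkenes path, 20.7 kcal/mol, is lower than that on the one-five hydrogen shift to E-alkene path, 37.1 kcal/mol.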